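The problem as set. Take the reaction `[H]/N=[C:9](/C)[NH2:7].C[CH2:2][CH2:6][OH:3]>>[O:3]=[CH2:6].[H]/N=[C:9](/C)[CH2:2]C.[NH3:7]`. How high is the barrier, and what is the reaction energy?

The saddle point and the energies are the RGD1 data set's: electronic energies at B3LYP-D3/TZVP in the gas phase, each side as the set optimised it, each molecule on its own. The set assigned the saddle point to this reaction with a trained classifier and reports no path followed from it at a DFT level. Bond orders (Wiberg, IAO basis) and IAO charges are ours, at B3LYP-D3(BJ)/def2-SVP on the set's geometries.

I read the structures before anything else. The reactants are `[H]/N=[C:9](/C)[NH2:7]` and `C[CH2:2][CH2:6][OH:3]`. The products are `[CH2:6]=[O:3]`, `[H]/N=[C:9](/C)[CH2:2]C` and `[NH3:7]`. C2-C9 forms. H3-N7 forms. C6-C2 breaks, O3-H3 breaks, C9-N7 breaks. The reacting atoms O3, H3, N7, C9, C2 and C6 make a ring of six atoms at the transition state. I commit to that ring and go on.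

How costly should this be? The forecaster reasoned that nothing at C2 would steady negative charge there. It thought the amidine carbon a weak electrophile, and it thought the amino group a poor leaving group until protonated. Handing a saturated carbon from one carbon to another should demand heavy distortion at C2. The forecaster expected an unactivated carbon-carbon cleavage to be expensive, and it expected the step to cost energy overall. A very high barrier was therefore expected.

What about the geometry? The forecaster expected heavy-atom reorganisation to dominate, so that C6-C2 should be strongly stretched. It reasoned that N7 must be protonated in order to leave C9, so H3 should sit far from O3.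

Now the energies. I take from the calculation a barrier above the separate reactants that comes to 89.2 kcal/mol. The blind forecast of 90.0 kcal/mol for the barrier came out 0.8 kcal/mol too high, which counts as a hit. Product side against reactant side makes a 21.2 kcal/mol reaction energy. For the back reaction there is a 68.0 kcal/mol reverse barrier above the separate products.

Next the ring. The optimised saddle point has C2-C9 at 2.36 Å and H3-N7 at 1.06 Å and C6-C2 at 2.54 Å and O3-H3 at 1.62 Å and C9-N7 at 1.55 Å at the transition state. On the carbon-carbon cleavage: the forecast of 2.10 Å for C6-C2 came out 0.44 Å too short. As for the proton, the forecast of 1.40 Å for O3-H3 came out 0.22 Å too short. How far has each bond come? C6-C2 has made 78% of its change in bond order, and O3-H3 has made 84% of its change in bond order. For the new carbon-carbon bond, C2-C9 has made 34% of its change in bond order. This is a late transition state.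

The answer: a barrier of 89.2 kcal/mol above the separate reactants at B3LYP-D3/TZVP; a reaction energy of 21.2 kcal/mol at B3LYP-D3/TZVP.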